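In propyne, `C[C:3]#[CH:2]`, the alkyne carbon C2 bears one hydrogen and its neighbour C3 bears a methyl group. In `COC(OC)[S:7][OH:9]`, S7 bears a dimethoxymethyl group and the hydroxyl oxygen O9, and O9 bears H9. The whole step is drawn as `C[C:3]#[CH:2].COC(OC)[S:7][OH:9]>>COC(OC)[S@:7](/[CH:2]=[CH:3]/C)=[O:9]`. The step drawn here, read from left to right, is a syn addition of a sulfenic acid to an alkyne over five centres, giving the vinyl sulfoxide.

Which bonds change between these atoms? The hydrogen H9 passes from oxygen to the methyl-bearing alkyne carbon: O9-H9 breaks and C3-H9 forms. The sulfur attaches to the other alkyne carbon, the terminal one: C2-S7 forms.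

What does the product hold that the reactants lack? C2 now bears S7 and one hydrogen, and C3 bears the former H9 and the methyl group. C3-C2, triple in the alkyne, is drawn double. S7 now carries O9 by a double bond. Across C3-C2, the drawing places the methyl group trans to S7 and H9 cis to it.

Both barriers are electronic energies in the gas phase, counted from the separated molecules, on geometries from B3LYP-D3(BJ)/def2-SVP. This step's barrier reads 16.8 kcal/mol at B3LYP/def2-SVP and 11.6 kcal/mol at B3LYP-D3(BJ)/def2-SVP, a move by -5.2 kcal/mol. Eight of ten of the 338 steps of its class computed alike show a move between -9.1 kcal/mol and -5.1 kcal/mol, with a median of -6.4 kcal/mol: this step lies inside that span. Take what B3LYP/def2-SVP gives for the barrier of a next step computed alike, add the class's median, and the result estimates the B3LYP-D3(BJ)/def2-SVP barrier within an allowance of 2.7 kcal/mol: the sum lay that near in eight of ten or more of the steps counted. Before anything is added, this step's two barriers stand 5.2 kcal/mol apart; counting the median in, the sum is 10.4 kcal/mol, the distance 1.2 kcal/mol: within the allowance. The 338 steps counted include this step.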